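`[CH:3]#[N+:5][CH2-:7].C[C:1](C)=[CH2:8]`

Two bonds have to be made here, and nothing has to be cut outright. C3-C8 forms and C7-C1 forms, and in the same step C8-C1, the double bond of the alkene, drops to a single bond.

Now the two partners, as I would draw them on a scheme. One is `[CH:3]#[N+:5][CH2-:7]`, a chain of three heavy atoms that carries nothing but hydrogen. C3, at one end, has one hydrogen and a triple bond to N5. N5, in the middle, has the formal positive charge. C7, at the other end, is a methylene carbon with two hydrogens and the formal negative charge.

The other partner is `C[C:1](C)=[CH2:8]`, isobutene. C1 is its substituted carbon, with two methyl groups and no hydrogen. C8 is the plain methylene end, with two hydrogens. So the only groups beyond hydrogen in the whole reaction are those two methyl groups, and both stand directly on a reacting atom.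

As drawn, the substituted carbon of the alkene goes to the methylene end of the chain, and the plain methylene end goes to the carbon with the single hydrogen.

The product is `C[C:1]1(C)[CH2:7][N:5]=[CH:3][CH2:8]1`, a five-membered ring with one nitrogen in it. Going round the ring, the atoms run C1, C7, N5, C3, C8 and back to C1. Both methyl groups end up on C1, which now has four carbon neighbours. C7 is a ring methylene between C1 and N5, and C8 is a ring methylene between C1 and C3. C3 keeps its one hydrogen and now has a double bond to N5. The product is drawn with no formal charges.

This reaction's class has a card, which rests on 30 reactions of our own computing; each is, as drawn, a 1,3-dipolar cycloaddition of a nitrile ylide to an alkene, and has a path that joins its two ends; all of them are computed here along the path that bonds the substituted carbon of the alkene to the ylide carbon of the dipole, and pair a nitrile ylide with a 1,1-disubstituted alkene or a monosubstituted alkene. At ωB97M-V/def2-TZVP//B3LYP-D3(BJ)/def2-SVP in the gas phase, all energies are electronic; a barrier counts from the separated molecules. Eight of ten barriers of the card lie between -1.1 kcal/mol and 11.5 kcal/mol; the median is 5.5 kcal/mol. Tried on its own members, each left out in turn, the median of the others misses the calculated barrier by 4.8 kcal/mol on the mean; 17% of these estimates lie within two kcal/mol. The card's estimate for this reaction, made without it, comes to 5.0 kcal/mol. The barrier from the calculation itself is 11.5 kcal/mol. Among the card's barriers this one lies at the upper edge of the span that holds eight of ten. The estimate missed by 6.5 kcal/mol, too low; that is larger than the card's mean error of 4.8 kcal/mol. At the saddle point, C3-C8: between 2.30 Å and 2.39 Å in eight of ten of the card's reactions, 2.34 Å by the card's estimate, 2.39 Å in the calculation; C7-C1: between 2.47 Å and 2.79 Å in eight of ten of the card's reactions, 2.59 Å by the card's estimate, 2.47 Å in the calculation. Judged by how far the bond changes have come, the transition state is early.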